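Let us start where the forecaster starts, with the two drawn structures and nothing else. On the board we have `[CH-:7]=[NH2+:6].CN[CH:8]([OH:1])[CH2:5]C>>CN[CH:8]=[O:1].C[CH2:5][CH2:7][NH2:6]`. For names, partner A is `[CH-:7]=[NH2+:6]`, which bears N6 and C7, and partner B is `C[CH2:5][CH:8]([OH:1])NC`, which bears O1, H1, C5 and C8.

What must happen can be read off the drawing. C7-H1 forms and C7-C5 forms, while H1-O1 breaks and C5-C8 breaks. C7, H1, O1, C8 and C5 make up the ring of five atoms at the saddle point, and N6 hangs outside it on C7.

The forecaster thought of the carbon C7 as strongly basic and nucleophilic. It reasoned that the hydroxyl hydrogen H1 is the most acidic hydrogen in the other molecule, so the hydrogen should go over with ease. The contact C7-H1 was therefore expected to be short already at the saddle point. The forecaster argued that the carbon shift would be the difficult part, since a carbon-carbon bond has to be cut with a poorly stabilised fragment in flight. The contact C7-C5 was expected to be still long there. The forecaster judged the starting ylide to be a high-energy tautomer and the products to be two stable neutral molecules, so the step should release a great deal of energy. From that the forecaster concluded that the transition state should come early. The forecaster also reasoned that the cost of the carbon shift should keep the barrier up despite that release.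

Now we turn to the calculation, and we begin with geometry. For the hydrogen, the optimised saddle point has C7-H1 at 1.13 Å at the transition state, against C7-H1 at 1.10 Å at the product end of the path. The blind forecast of 1.35 Å for C7-H1 at the transition state is 0.22 Å longer than the calculated value. On the oxygen side of the same hydrogen we find H1-O1 at 1.61 Å.

Next the carbon that migrates. The structure shows C7-C5 at 2.39 Å and C5-C8 at 1.92 Å. For the new carbon-carbon contact, the forecast of 2.25 Å for C7-C5 is 0.14 Å shorter than the calculated value and counts as a hit.

Lengths alone do not tell us how far each bond has come, and for that we need a convention: by bond order is meant the Wiberg bond order in the IAO basis, by charge the IAO charge, at B3LYP-D3(BJ)/def2-SVP. For the hydrogen pair, C7-H1 stands at 79% of its change in bond order at the transition state, and H1-O1 stands at 81% of its change in bond order. For the carbon pair, C5-C8 stands at 39% of its change in bond order, and C7-C5 stands at 23% of its change in bond order. As for the sequence, along the path C7-C5 lags behind C7-H1, and along the path C5-C8 lags behind H1-O1. We also look at what moves in the imaginary mode: of the stretching of the four forming and breaking bonds in the imaginary mode, C5-C8 makes up 62%. Averaging is the program's business: on average the four forming and breaking bonds stand at 56% of their change in bond order at the transition state. Where the saddle point sits on the path: the blind forecast that the transition state would be early does not hold: the saddle point is central.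

Only now do we ask how high the pass is. One convention before any energy: what follows is electronic energy at M06-2X/def2-TZVP on geometries from B3LYP-D3(BJ)/def2-SVP in the gas phase wherever nothing else is named, with each barrier counted from the separated molecules. The step as a whole comes with a reaction energy of -58.5 kcal/mol in electronic energy between the separate, relaxed molecules of the two sides at M06-2X/def2-TZVP//B3LYP-D3(BJ)/def2-SVP in the gas phase. Splitting the saddle point into its two bent pieces, the electronic distortion energy of partner B at B3LYP-D3(BJ)/def2-SVP in the gas phase, 117.4 kcal/mol, is larger than that of partner A, 4.5 kcal/mol. Against that stands an electronic interaction energy of -96.2 kcal/mol between the two distorted partners at the transition state at B3LYP-D3(BJ)/def2-SVP in the gas phase. The climb itself comes out as a 34.2 kcal/mol barrier in electronic energy above the separated molecules at M06-2X/def2-TZVP//B3LYP-D3(BJ)/def2-SVP in the gas phase. The blind forecast of 36.0 kcal/mol for the barrier in electronic energy above the separated molecules at M06-2X/def2-TZVP//B3LYP-D3(BJ)/def2-SVP in the gas phase lies 1.8 kcal/mol over the calculated value and counts as a hit.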